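What happens to the bonds when this anion goes over to the product on the right?

Let us start from the drawing. The step as drawn is `Fc1cc(F)cc([CH2:5][C:7](=[O:4])[N-:6][Cl:9])c1>>Fc1cc(F)cc([CH2:5][N:6]=[C:7]=[O:4])c1.[Cl-:9]`. N6 carries the negative charge and has two neighbours, Cl9 and the carbonyl carbon C7. C7 holds O4 by a double bond and is joined on its other side to the methylene carbon C5. C5 carries the benzene ring with its two fluorine atoms. On the right-hand side, N6 stands between C5 and C7, C7 still holds O4, and Cl9 has become a free chloride ion.

As drawn, from left to right, this step is a Hofmann rearrangement of an N-haloamide anion to an isocyanate and a halide ion.

Compare the two sides atom by atom: three bonds are made or broken as drawn. C5-N6 forms, C5-C7 breaks and N6-Cl9 breaks. C7-N6 rises to a double bond. C5 keeps its two hydrogen atoms and its ring on both sides. Read off the drawing, C5 moves from C7 to N6 in the same step that loses Cl9.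

Two things stay open: where the transition state lies, and how the three bonds are spaced along the path. To answer them we need two conventions. Barriers are counted from the minimum at the reactant end of the path; unless something else is named they are given in electronic energy, in a conductor-like polarizable continuum model of water, at B3LYP-D3(BJ)/ma-def2-SVP (with p functions on hydrogen); the geometries were optimised in that medium too. Bond orders are Wiberg bond orders in the IAO basis.

Now look at the three bonds C5-N6, C5-C7 and N6-Cl9. 2% into the stretch of the path in which the bonds change, the electronic energy at B3LYP-D3(BJ)/ma-def2-SVP (with p functions on hydrogen) in a conductor-like polarizable continuum model of water stands at 4.8 kcal/mol above the minimum at the reactant end of the path; C5-N6 is 2.32 Å long (bond order 0.04), C5-C7 is 1.58 Å long (0.87), N6-Cl9 is 2.00 Å long (0.83).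

Where does the transition state lie? The transition state lies at 37% of the stretch of the path in which the bonds change. And how do C5-N6, C5-C7 and N6-Cl9 stand at that place? 37% into the stretch of the path in which the bonds change, the electronic energy at B3LYP-D3(BJ)/ma-def2-SVP (with p functions on hydrogen) in a conductor-like polarizable continuum model of water stands at 15.0 kcal/mol above the minimum at the reactant end of the path; C5-N6 is 2.11 Å long (bond order 0.26), C5-C7 is 1.77 Å long (0.54), N6-Cl9 is 2.44 Å long (0.31). The climb to this saddle point comes out as a barrier of 15.0 kcal/mol in electronic energy above the minimum at the reactant end of the path at B3LYP-D3(BJ)/ma-def2-SVP (with p functions on hydrogen) in a conductor-like polarizable continuum model of water. Beside it stands a barrier of 22.4 kcal/mol in electronic energy above the minimum at the reactant end of the path at ωB97M-V/def2-TZVP//B3LYP-D3(BJ)/ma-def2-SVP (with p functions on hydrogen) in a conductor-like polarizable continuum model of water.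

How far have the bond changes come at this transition state? Judged by how far the bond changes have come at the transition state, 44% on average (under 40% early, over 60% late), the transition state is central; the per cent of the stretch says where it lies on the way, which is another measure. And how does N6-Cl9 stand against the two bonds at C5 there? N6-Cl9 is further along than C5-N6 at the transition state, and N6-Cl9 is further along than C5-C7 at the transition state.

Do the bonds change together or one after the other? Along the path N6-Cl9 changes before C5-N6. Each bond has its own place on the stretch: N6-Cl9 is half changed at 30% of the stretch of the path in which the bonds change, C5-C7 is half changed at 42% of that stretch, and C5-N6 is half changed at 56% of that stretch. The path runs in one stage.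

Back at N6, take the same three bonds once more. 96% into the stretch of the path in which the bonds change, the electronic energy at B3LYP-D3(BJ)/ma-def2-SVP (with p functions on hydrogen) in a conductor-like polarizable continuum model of water stands at 23.8 kcal/mol below the minimum at the reactant end of the path; C5-N6 is 1.52 Å long (bond order 0.87), C5-C7 is 2.15 Å long (0.05), N6-Cl9 is 3.08 Å long (0.01). At 96% of that stretch the path is not yet at its end: the energy there lies 18.2 kcal/mol above the minimum at the product end of the path. The step has a reaction energy in electronic energy between the minima at the two ends of the path at B3LYP-D3(BJ)/ma-def2-SVP (with p functions on hydrogen) in a conductor-like polarizable continuum model of water that comes to -42.0 kcal/mol. With the geometries unchanged, a better level, ωB97M-V/def2-TZVP, gives this step a reaction energy of -34.6 kcal/mol.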